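In `C[Si](C)(C)C[N:5]=[N+:9]=[N-:1].C[C:8]#[C:2]Br>>C[Si](C)(C)C[n:5]1[n:9][n:1][c:8](C)[c:2]1Br`, two bonds have to be made, N5-C2 and N1-C8, and none has to be broken outright. The step drawn here, read from left to right, is a 1,3-dipolar cycloaddition of an azide to an alkyne.

The azide, `C[Si](C)(C)C[N:5]=[N+:9]=[N-:1]`, is a chain of three nitrogen atoms. N5 is the inner end of that chain: it carries a methylene group, and the methylene group is joined to a silicon atom with three methyl groups on it. N9 stands in the middle, double-bonded to N5 and to N1, and carries the formal positive charge. N1 is the outer end, bonded to N9 alone, and carries the formal negative charge. The alkyne, `C[C:8]#[C:2]Br`, has a triple bond between C2 and C8. C2 carries a bromine atom and C8 carries a methyl group. No hydrogen stands on either alkyne carbon. Each molecule reacts through two atoms: the azide through N5 and N1, the two ends of its nitrogen chain, and the alkyne through C2 and C8. The pairing is fixed by the drawing: N5 is joined to C2, the carbon with the bromine, and N1 is joined to C8, the carbon with the methyl group. The product, `C[c:8]1[n:1][n:9][n:5](C[Si](C)(C)C)[c:2]1Br`, is a triazole, with a new five-membered ring of N5, N9, N1, C8 and C2. In it N5 bears the methylene group with its silicon, C2 keeps the bromine, C8 keeps the methyl group, and the formal charges on N9 and N1 are gone. Nothing leaves: every atom of the two molecules stands in the product.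

On geometries from B3LYP-D3(BJ)/def2-SVP throughout: electronic energies in the gas phase, with barriers from the separated molecules. The barrier of this step: 13.5 kcal/mol at B3LYP-D3(BJ)/def2-SVP; 19.6 kcal/mol at ωB97M-V/def2-TZVP; the move, +6.1 kcal/mol. Among the 125 steps of its class computed alike the median move is +5.8 kcal/mol; between +5.1 kcal/mol and +6.7 kcal/mol lie eight of ten: this step lies inside that span. The barrier at B3LYP-D3(BJ)/def2-SVP with the class's median added came within 0.9 kcal/mol of the barrier at ωB97M-V/def2-TZVP in eight of ten or more of these steps: allow for as much on a next step of the class. For this step too the sum came within the allowance: 19.3 kcal/mol, 0.3 kcal/mol from its barrier at ωB97M-V/def2-TZVP.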